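Student: I have this step drawn in front of me; how do I reason through it from the structures alone?

Tutor: Let us aim at one thing: how long are the new bond and the breaking bond at the saddle point, and what is the barrier? Here is the drawing: `c12[n:6]cc(cc1nc(n2Cc1ccccc1OC)-c1c(N)nccc1)Br.N(C)C(=O)[CH2:4][Cl:3]>>[CH2:4]([n+:6]1c2c(nc(-c3cccnc3N)n2Cc2c(OC)cccc2)cc(c1)Br)C(=O)NC.[Cl-:3]`. As drawn, the step is a substitution of halide by a pyridine-type ring nitrogen.

Compare the two sides. One bond forms, N6-C4, and one bond breaks, C4-Cl3. The substrate brings N6, and the chloroacetamide brings C4 and Cl3. Both reactants are neutral as drawn; in the product N6 carries a positive charge and Cl3 stands alone as chloride.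

Now look at the neighbours. The substrate holds a six-membered ring fused to a five-membered ring, and the six-membered ring bears the bromine. N6 belongs to that ring: one neighbour is a ring carbon with a hydrogen, the other a fusion carbon joined to the nitrogen that carries the methoxybenzyl group. C4 is a methylene carbon between Cl3 and the carbonyl of the amide group, whose nitrogen bears a methyl group.

That opens three questions. How do N6, C4 and Cl3 line up? How far have the two bonds changed? Which partner gives electrons?

Set the pictures side by side. The chloroacetamide has C4-Cl3 of length 1.79 Å at the path's reactant end. The product has N6-C4 of length 1.47 Å at the end of the path. The calculation places the two bonds at 1.95 Å for N6-C4 and 2.37 Å for C4-Cl3 at the saddle point. The three atoms form an angle N6-C4-Cl3 of 173° at the transition state.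

For the next two answers, GFN2-xTB yielded charges and Wiberg bond orders. The computed structure has N6-C4 with a bond order of 0.39 in the transition structure, beside C4-Cl3 with a bond order of 0.46. As for electrons, the substrate has given up charge at the transition state, and the chloroacetamide has taken up charge at the transition state.

That leaves the height. The origin of both energies and geometries is OrbMol v2 (a neural network potential). For the energy, note that the measure is gas-phase electronic energy, from the partners' complex, unless said otherwise. The calculation gives this step a barrier of 33.0 kcal/mol. The barrier belongs to a single starting conformer. The potential stands in for ωB97M-V/def2-TZVPD.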